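What has to change in `Brc1ccc(/[CH:7]=[CH:8]/[CH:9]=[CH:2]\[CH:6]=[CH2:4])cc1` to reach `Brc1ccc([C@H:7]2[CH2:4][CH:6]=[CH:2][CH:9]=[CH:8]2)cc1`? One new bond, C4-C7, forms between the two ends of the triene chain, and a ring of six carbon atoms is the result. Around it the drawn bonds trade places. C4-C6, C2-C9 and C8-C7 each drop to a single bond. C6-C2 and C9-C8 each rise to a double bond. The bromophenyl group stays on C7 throughout and none of its own bonds is redrawn.

That much can be read from the structures. A sceptic then asks what a barrier for this ring closure means before any value is quoted. Which method located the saddle point and the minima on both sides? From which structure is the height counted, and in which kind of energy? The convention comes before the values: what follows is electronic energy at B3LYP-D3(BJ)/def2-SVP in the gas phase wherever nothing else is named, with each barrier counted from the reactant at its lowest located minimum. Every other level named below is a single point on those same optimised structures.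

How high is the saddle point above the open triene, then? At the geometry's own level the ring closure has a barrier in electronic energy above the reactant at its lowest located minimum at B3LYP-D3(BJ)/def2-SVP in the gas phase that comes to 28.1 kcal/mol. What does a change of method with the basis set kept give? The single points yield a barrier in electronic energy above the reactant at its lowest located minimum at ωB97X-D/def2-SVP//B3LYP-D3(BJ)/def2-SVP in the gas phase that comes to 28.7 kcal/mol. And with the other basis set under that second method? Here the result is a barrier in electronic energy above the reactant at its lowest located minimum at ωB97X-D/def2-TZVP//B3LYP-D3(BJ)/def2-SVP in the gas phase that comes to 29.8 kcal/mol.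

What does the ring closure give back once C4-C7 is made? The geometry's own level finds a reaction energy of -10.2 kcal/mol in electronic energy between the separate, relaxed molecules of the two sides at B3LYP-D3(BJ)/def2-SVP in the gas phase. The second level has a reaction energy of -17.6 kcal/mol in electronic energy between the separate, relaxed molecules of the two sides at ωB97X-D/def2-SVP//B3LYP-D3(BJ)/def2-SVP in the gas phase. The third has a reaction energy of -14.4 kcal/mol in electronic energy between the separate, relaxed molecules of the two sides at ωB97X-D/def2-TZVP//B3LYP-D3(BJ)/def2-SVP in the gas phase.

By how much does the barrier of this one saddle point differ from that of the geometry's own level? For the second level, going from B3LYP-D3(BJ)/def2-SVP to ωB97X-D/def2-SVP//B3LYP-D3(BJ)/def2-SVP, in electronic energy in the gas phase, moves the barrier, counted from the reactant at its lowest located minimum, by 0.6 kcal/mol, which counts as about the same. For the third, going from B3LYP-D3(BJ)/def2-SVP to ωB97X-D/def2-TZVP//B3LYP-D3(BJ)/def2-SVP, in electronic energy in the gas phase, raises the barrier, counted from the reactant at its lowest located minimum, by 1.7 kcal/mol.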